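Student: How high is the barrier when one lone water molecule adds across a nitroso group, and what does the saddle point look like?

Let us begin with what the forecaster could see, and what not. It saw the two drawn structures, the list of bonds that change, and the method to be used. It saw no energy, no length and no bond order from the calculation. The names come next: partner A is `[H]/N=C(/C)C(=C)[N:4]=[O:1]`, which bears O1 and N4, and partner B is `[OH2:7]`, which bears H7 and O7. The whole reaction is `[H]/N=C(/C)C(=C)[N:4]=[O:1].[OH2:7]>>[H]/N=C(/C)C(=C)[N:4]([OH:1])[OH:7]`. As drawn, N4-O7 forms, O1-H7 forms and O7-H7 breaks, while the nitrogen-oxygen double bond of the nitroso group becomes a single bond in the product `[H]/N=C(/C)C(=C)[N:4]([OH:1])[OH:7]`. The reacting atoms N4, O1, H7 and O7 make up a ring of four atoms at the saddle point.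

From that ring the forecaster reasoned toward its barrier. It reasoned that a proton moving inside so small a ring would travel along a badly bent line, and that the lone pair of the attacking oxygen would be poorly aligned with the double bond that receives it. With no second molecule to relay the proton, the barrier was expected to be high. The forecaster thought that the nitroso group is delocalised into the neighbouring carbon-carbon and carbon-nitrogen double bonds, and that losing this on addition should push the barrier up somewhat and leave the driving force small. From a small driving force and a cramped ring the forecaster concluded that the transition state would lie beyond the midpoint. The proton was therefore expected to sit closer to O1 than to O7.

Now to the calculation, geometry before energy. In the optimised saddle point the proton is found with O1-H7 measuring 1.23 Å at the transition state. On that forming bond, the forecast of 1.18 Å for O1-H7 was 0.05 Å too short, which counts as a hit. The bond that the proton is leaving starts with O7-H7 measuring 0.97 Å at the reactant end of the path, and at the top of the path one finds O7-H7 measuring 1.23 Å at the transition state. The forecast of 1.28 Å for O7-H7 was 0.05 Å too long, which counts as a hit. The heavy-atom contact shows N4-O7 measuring 1.78 Å.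

How far have the bonds come? A word on definitions is needed here: the bond orders are of Wiberg's kind, in the IAO basis and the charges are IAO charges. By that count O1-H7 stands at 49% of its change in bond order at the transition state, and O7-H7 stands at 51% of its change in bond order. For the bond between nitrogen and the incoming oxygen, N4-O7 stands at 64% of its change in bond order. Over the set, the three forming and breaking bonds have made 55% of their change in bond order on average. As to where the saddle point lies along the path, the blind forecast that the transition state would be late does not hold: the transition state is central.

The motion across the top has a single imaginary frequency of 1995i cm-1. Within that mode O7-H7 makes up 52% of the stretching of the three forming and breaking bonds in the imaginary mode, and O1-H7 makes up 48% of the stretching of the three forming and breaking bonds in the imaginary mode.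

That leaves the energy, and with it a convention: barriers are counted from the separated molecules; unless something else is named they are given in electronic energy, in the gas phase, at B3LYP-D3(BJ)/def2-SVP. Bending the two molecules has its price, and the electronic distortion energy of partner A at B3LYP-D3(BJ)/def2-SVP in the gas phase, 16.9 kcal/mol, is smaller than that of partner B, 25.3 kcal/mol. Between the bent molecules the calculation finds an electronic interaction energy of 4.6 kcal/mol between the two distorted partners at the transition state at B3LYP-D3(BJ)/def2-SVP in the gas phase. The climb itself comes out as a barrier of 46.7 kcal/mol in electronic energy above the separated molecules at B3LYP-D3(BJ)/def2-SVP in the gas phase. Against this number, the blind forecast of 39.0 kcal/mol for the barrier in electronic energy above the separated molecules at B3LYP-D3(BJ)/def2-SVP in the gas phase was 7.7 kcal/mol too low.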